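One starting structure, `Brc1ccc(/[CH:7]=[CH:3]\[O:4][CH2:1][CH:9]=[CH2:5])cc1`, opens two paths to one product, `Brc1ccc([C@H:7]([CH2:5][CH:9]=[CH2:1])[CH:3]=[O:4])cc1`. The bonds that change are identical in both. The allyl group hangs on the ether oxygen O4 through the methylene carbon C1, and its free end is the terminal alkene carbon C5. On the other side of O4 stands the enol ether double bond between C3 and C7, and C7 bears the bromophenyl ring. The bond C7-C5 forms, and the bond O4-C1 breaks. Around these two events the remaining bonds shift as the drawn structures show: C3-O4 rises to a double bond and becomes the aldehyde carbonyl, C1-C9 rises to a double bond and becomes the new terminal alkene, C7-C3 drops to a single bond, and C9-C5 drops to a single bond. The whole change reads `Brc1ccc(/[CH:7]=[CH:3]\[O:4][CH2:1][CH:9]=[CH2:5])cc1>>Brc1ccc([C@H:7]([CH2:5][CH:9]=[CH2:1])[CH:3]=[O:4])cc1`. In both paths the reacting atoms form a ring of six atoms at the transition state. What differs is the shape of that ring, and the shape gives each path its name: boat for one, chair for the other.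

Three questions are open. How far has each of the two forming and breaking bonds come at each saddle point? How evenly do the six bond changes run? How high is each barrier from the common reactant?

The bonds come before the energies, and here bond orders are Wiberg bond orders in the IAO basis, at B3LYP-D3(BJ)/def2-SVP. On the boat path, O4-C1 has made 68% of its change in bond order at the boat transition state, and at the boat transition state, C7-C5 is less advanced than O4-C1. The evenness of the six changes is expressed there by a synchronicity of 0.53 at the boat transition state. Turning to the chair path, O4-C1 has made 60% of its change in bond order at the chair transition state, and at the chair transition state, C7-C5 is less advanced than O4-C1. This saddle point has a synchronicity of 0.60 at the chair transition state. As to where each saddle point lies between reactant and product, the transition state is central in both paths.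

Now the energies: what follows is electronic energy at ωB97M-V/def2-TZVP on geometries from B3LYP-D3(BJ)/def2-SVP in the gas phase wherever nothing else is named, with each barrier counted from the reactant at its lowest located minimum. Reactant and product are shared, which leaves the reaction energy as a check on the two calculations: the reaction energy in electronic energy between the separate, relaxed molecules of the two sides at ωB97M-V/def2-TZVP//B3LYP-D3(BJ)/def2-SVP in the gas phase on the chair path, -15.2 kcal/mol, and that on the boat path, -15.6 kcal/mol, are about the same. For the barriers the calculation finds that from the chair path to the boat path the barrier in electronic energy above the reactant at its lowest located minimum at ωB97M-V/def2-TZVP//B3LYP-D3(BJ)/def2-SVP in the gas phase goes up by 4.3 kcal/mol, from 31.3 kcal/mol to 35.6 kcal/mol. On that footing, the chair path is favoured over the boat path, of the paths computed.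

What sets the two transition states apart? A part of the description is shared: the two paths are about the same in the mean share of their change in bond order that the two forming and breaking bonds have made and the share of its change in bond order that C7-C5 has made, all at the transition state. The breaking bond is one place where they differ: the share of its change in bond order that O4-C1 has made at the boat transition state, 68%, is larger than that at the chair transition state, 60%. The evenness of the bond changes is another: the synchronicity at the boat transition state, 0.53, is smaller than that at the chair transition state, 0.60. How does the comparison of barriers look on the energy surface where the geometries were optimised? There, the barrier in electronic energy above the reactant at its lowest located minimum at B3LYP-D3(BJ)/def2-SVP in the gas phase on the boat path, 28.4 kcal/mol, is higher than that on the chair path, 25.2 kcal/mol.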